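Read as drawn, the two partners each carry one substituent at their reacting carbons, a chlorine atom on the carbon of the nitrile oxide and an oxazole ring on the carbon of the aldehyde: `Cl[C:6]#[N+:2][O-:3].c1coc([CH:8]=[O:7])n1>>Cl[C:6]1=[N:2][O:3][C@H:8](c2ncco2)[O:7]1`. As drawn, from left to right, this step is a 1,3-dipolar cycloaddition of a nitrile oxide to a carbonyl group.

In `[O-:3][N+:2]#[C:6]Cl`, C6 bears the chlorine atom and is triple-bonded to N2. N2 carries a formal positive charge and is bonded to O3, which carries a formal negative charge. In `[O:7]=[CH:8]c1ncco1`, C8 bears a hydrogen atom and is double-bonded to O7. The third bond at C8 goes to the oxazole ring, and the ring atom it reaches is the carbon that stands between the ring oxygen and the ring nitrogen. One oxygen and one nitrogen of that ring therefore lie two bonds from C8. The oxazole ring is drawn alike on both sides of the arrow, and the chlorine atom stays on C6.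

Two bonds form between the partners. C6-O7 joins the carbon of the nitrile oxide to the carbonyl oxygen, and O3-C8 joins the oxygen of the nitrile oxide to the carbonyl carbon. In the same step, C6-N2 drops to a double bond and O7-C8 drops to a single bond. The formal charges on N2 and O3 are absent from the drawn product, `Cl[C:6]1=[N:2][O:3][C@H:8](c2ncco2)[O:7]1`. This product holds a five-membered ring, read round as C6, N2, O3, C8 and O7. Three of these ring atoms come from the nitrile oxide and two from the aldehyde. C6 now has the chlorine atom, a double bond to N2 and a single bond to O7. C8 now has four different substituents, namely the hydrogen atom, the oxazole ring, O3 and O7, and it is drawn with one defined configuration. At the saddle point, the reacting atoms form a ring of five atoms.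

A bond's progress is the share made of its change in Wiberg bond order from end to end of the path; the energies, electronic, in the gas phase, at B3LYP-D3(BJ)/def2-SVP, count from the complex of the two partners. This step's barrier is 12.9 kcal/mol and its reaction energy -28.7 kcal/mol. The saddle point in numbers: C6-O7 1.95 Å (bond order 0.31) and O3-C8 2.21 Å (bond order 0.25). The 50 steps of its class, computed alike, have a median of 30% for how far the two forming bonds have come at the saddle point, and eight of ten lie between 27% and 31%; here it is 28% on the mean: this step lies at the lower edge of that span, within a point of its end. Cut in two at their median reaction energy, -28.4 kcal/mol, these steps part so: the more downhill half has its saddle points at a median of 29%, the other half at 31%: in this class the bonds have come less far at the saddle points of the more downhill steps; this step is of the more downhill half. Three classes computed alike, in the order of their median reaction energies, each with that median and with the median of how far the bonds have come at its saddle points: a 1,3-dipolar cycloaddition of a nitrile ylide to a nitrile, 32 steps: -57.0 kcal/mol, 23%; this step's class, 50 steps: -28.4 kcal/mol, 30%; a 1,2-shift of silicon from carbon to oxygen in an acylsilane, 50 steps: +32.5 kcal/mol, 56%. Eight of ten or more of the steps of this step's class keep within 3 points of its median; allow for as much on a next step of the class; less far the more downhill that next step is. On the same geometries the more reliable ωB97M-V/def2-TZVP gives this step a reaction energy of -39.9 kcal/mol. At ωB97M-V/def2-TZVP the median reaction energy for this step's class would be about -38 kcal/mol in place of -28.4 kcal/mol.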